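`COC(=O)[C:8](S(C)(=O)=O)=[N+:6]=[N-:4].FC[C:5]#[CH:7]`

Take first only what is drawn. C8 is the carbon end of the diazo unit and carries an ester group and a methylsulfonyl group. N4 is the far end of that unit. On the alkyne, C5 carries a fluoromethyl group and C7 carries one hydrogen. The step as drawn is `COC(=O)[C:8](S(C)(=O)=O)=[N+:6]=[N-:4].FC[C:5]#[CH:7]>>COC(=O)[C@@:8]1(S(C)(=O)=O)[N:6]=[N:4][C:5](CF)=[CH:7]1`. As drawn, from left to right, this step is a 1,3-dipolar cycloaddition of a diazo compound to an alkyne. Two bonds form, C8-C7 and N4-C5, and the product holds a ring of five atoms. C8-N6 drops to a single bond, and C5-C7 drops from a triple to a double bond.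

What could be said from the structures alone? The forecaster reasoned that the ester and the methylsulfonyl group would make C8 a poor nucleophile. It thought the fluoromethyl group would mildly withdraw electron density from the alkyne. The forecaster concluded that neither partner would be strongly activated toward the other. The forecaster reasoned that turning two pi bonds into two new bonds should be strongly exothermic. It argued that the product would lose the conjugation of the ester and sulfonyl groups with the diazo carbon, and that this should reduce the release.

Any height needs its terms fixed: what follows is electronic energy at ωB97M-V/def2-TZVP on geometries from B3LYP-D3(BJ)/def2-SVP in the gas phase, with each barrier counted from the separated molecules, wherever nothing else is named. How high is the saddle point, then? The calculation yields a barrier that comes to 19.0 kcal/mol above the separated molecules, in electronic energy at ωB97M-V/def2-TZVP//B3LYP-D3(BJ)/def2-SVP in the gas phase. The blind forecast of 22.0 kcal/mol for the barrier in electronic energy above the separated molecules at ωB97M-V/def2-TZVP//B3LYP-D3(BJ)/def2-SVP in the gas phase turned out 3.0 kcal/mol too high.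

But is a bare electronic energy the quantity to ask for? Zero-point energy is the vibrational energy that a molecule keeps even at absolute zero. With that term included, one reaches a barrier that comes to 19.6 kcal/mol above the separated molecules, in electronic energy with zero-point energy at ωB97M-V/def2-TZVP//B3LYP-D3(BJ)/def2-SVP in the gas phase. Enthalpy brings a barrier that comes to 19.3 kcal/mol above the separated molecules, in enthalpy at ωB97M-V/def2-TZVP//B3LYP-D3(BJ)/def2-SVP in the gas phase. And free energy? The harmonic treatment brings a barrier that comes to 32.1 kcal/mol above the separated molecules, in free energy (harmonic, 1 atm) at ωB97M-V/def2-TZVP//B3LYP-D3(BJ)/def2-SVP in the gas phase. At B3LYP-D3(BJ)/def2-SVP in the gas phase, free energy (harmonic, 1 atm) in place of electronic energy raises the barrier, counted from the separated molecules, by 13.1 kcal/mol. Does the handling of the low modes matter? Their treatment after Grimme brings a barrier that comes to 32.9 kcal/mol above the separated molecules, in free energy (low modes after Grimme, 1 atm) at ωB97M-V/def2-TZVP//B3LYP-D3(BJ)/def2-SVP in the gas phase. The standard state is the remaining choice. The harmonic form gives a barrier that comes to 30.2 kcal/mol above the separated molecules, in free energy (harmonic, 1 M) at ωB97M-V/def2-TZVP//B3LYP-D3(BJ)/def2-SVP in the gas phase. The Grimme form gives a barrier that comes to 31.0 kcal/mol above the separated molecules, in free energy (low modes after Grimme, 1 M) at ωB97M-V/def2-TZVP//B3LYP-D3(BJ)/def2-SVP in the gas phase.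

What of the method itself, with the geometries left alone? One set of structures, the saddle point and the minima on both sides as optimised at B3LYP-D3(BJ)/def2-SVP, gives a barrier in electronic energy above the separated molecules in the gas phase of 13.2 kcal/mol at B3LYP-D3(BJ)/def2-SVP, 17.2 kcal/mol at B3LYP-D3(BJ)/def2-TZVP, 16.7 kcal/mol at M06-2X/6-31G(d), 17.5 kcal/mol at ωB97X-D/def2-SVP and 19.0 kcal/mol at ωB97M-V/def2-TZVP. How far does each step away from the level of the geometries go? From B3LYP-D3(BJ)/def2-SVP to B3LYP-D3(BJ)/def2-TZVP//B3LYP-D3(BJ)/def2-SVP the barrier, counted from the separated molecules, rises by 4.0 kcal/mol; both barriers are in electronic energy in the gas phase. From B3LYP-D3(BJ)/def2-SVP to M06-2X/6-31G(d)//B3LYP-D3(BJ)/def2-SVP the barrier, counted from the separated molecules, rises by 3.5 kcal/mol; both barriers are in electronic energy in the gas phase. From B3LYP-D3(BJ)/def2-SVP to ωB97X-D/def2-SVP//B3LYP-D3(BJ)/def2-SVP the barrier, counted from the separated molecules, rises by 4.3 kcal/mol; both barriers are in electronic energy in the gas phase.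

Where does the step lead? The path ends with a -41.0 kcal/mol reaction energy between the minima at the two ends of the path, in electronic energy at ωB97M-V/def2-TZVP//B3LYP-D3(BJ)/def2-SVP in the gas phase. The geometry's own level gives a -40.4 kcal/mol reaction energy between the minima at the two ends of the path, in electronic energy at B3LYP-D3(BJ)/def2-SVP in the gas phase. The separated species show a -49.6 kcal/mol reaction energy between the separate, relaxed molecules of the two sides, in electronic energy at ωB97M-V/def2-TZVP//B3LYP-D3(BJ)/def2-SVP in the gas phase. The blind forecast of -36.0 kcal/mol for the reaction energy in electronic energy between the separate, relaxed molecules of the two sides at ωB97M-V/def2-TZVP//B3LYP-D3(BJ)/def2-SVP in the gas phase turned out 13.6 kcal/mol too high.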